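Two molecules meet in `[CH2:1]=[N+:3]=[N-:2].COC(=O)[C:8](SC)=[CH2:4]>>COC(=O)[C@:8]1(SC)[N:2]=[N:3][CH2:1][CH2:4]1`. One is a small linear three-atom unit, a methylene carbon joined to two nitrogens; the other is an alkene whose inner carbon carries a methyl ester group and a methylthio group and whose outer end is a plain methylene. A five-membered ring with a nitrogen-nitrogen double bond comes out. Two bonds form: C1-C4 and N2-C8. For the names, partner A is `[CH2:1]=[N+:3]=[N-:2]`, which bears C1, N2 and N3, and partner B is `[CH2:4]=[C:8](SC)C(=O)OC`, which bears C4 and C8. In the calculation at the reactant end of the path the two partners lie side by side in one complex.

Bond by bond, the Wiberg order (IAO basis, at B3LYP-D3(BJ)/def2-SVP) at the reactant end of the path, then at the transition state, then at the product end: C1-C4 0.01, 0.42, 1.00; N2-C8 0.00, 0.18, 0.95; C1-N3 1.49, 1.28, 0.99; C4-C8 1.84, 1.49, 0.99; N3-N2 2.33, 2.35, 1.96.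

C1-C4 joins the two methylene carbons, and N2-C8 ties the end nitrogen to the alkene carbon that holds the ester group and the sulfur; of the bonds that form or break, C1-C4, which forms, has come furthest at the transition state, 41% of its change in bond order, and N2-C8, which forms, least, 19%. The synchronicity at the transition state is 0.62: it is counted only over the bonds that form or break (C1-C4 and N2-C8), not over those that only change their order, and 1 would mean that all of them have gone through the same share of their change in bond order. The three-atom unit is drawn straight in the starting material and bent inside the ring of the product, and the alkene carbons each take on a fourth neighbour; to reach its shape at the transition state partner A needs 13.4 kcal/mol of electronic energy and partner B 6.7 kcal/mol at B3LYP-D3(BJ)/def2-SVP in the gas phase: the larger part of the distortion is partner A's. Against that cost the computed saddle point sets an electronic interaction energy of -15.7 kcal/mol between the two distorted partners at the transition state at B3LYP-D3(BJ)/def2-SVP in the gas phase.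

Atom by atom, the IAO charge, at B3LYP-D3(BJ)/def2-SVP, in e at the reactant end of the path, the transition state, the product end: C1 -0.41, -0.27, -0.18; N3 0.23, 0.17, -0.09; N2 -0.17, -0.08, -0.12; C4 -0.24, -0.25, -0.27; C8 -0.16, -0.22, -0.03.

C1 is the methylene carbon of partner A, with N3 next to it, and the largest shift toward positive charge among the labelled atoms on the way to the transition state is C1's: 0.14 e. The Wiberg orders of an atom's own changing bonds, summed at the reactant end of the path, then at the transition state, then at the product end: C1 (C1-C4 and C1-N3): 1.50, 1.70, 1.99, with a value at the transition state that is neither its lowest nor its highest by as much as 0.10.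

For the ring closure between the methylene carbons and between nitrogen and the substituted carbon, the calculation finds a barrier in electronic energy above the separated molecules at ωB97M-V/def2-TZVP//B3LYP-D3(BJ)/def2-SVP in the gas phase that comes to 8.3 kcal/mol.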